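In `c1ccc([C:8]#[N+:4][CH2-:5])cc1.CO[CH:3]=[CH2:6]>>CO[C@H:3]1[CH2:5][N:4]=[C:8](c2ccccc2)[CH2:6]1`, a phenyl ring sits on C8, and a methoxy group sits on C3 through its oxygen. The step drawn here, read from left to right, is a 1,3-dipolar cycloaddition of a nitrile ylide to an alkene. The ylide has a chain of three atoms, C8, N4 and C5: C8 carries the phenyl ring and a triple bond to N4, N4 carries the formal positive charge, and C5 is a methylene end with the formal negative charge. C8 bears no hydrogen. In the alkene, C3 bears the methoxy group and one hydrogen, and C6 is the methylene end. On the product side stands one neutral molecule, a five-membered ring of C3, C5, N4, C8 and C6, with N4 as its one nitrogen. The C8-C6 bond forms and the C5-C3 bond forms, and these are the two new bonds. No bond is drawn as broken, and no atom leaves. The C6-C3 double bond drops to a single bond. The triple bond of the ylide appears in the ring as a carbon-nitrogen double bond, with the phenyl ring on its carbon. In the ring, C3 is a stereocentre, drawn as a single enantiomer.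

Electronic energies in the gas phase are used throughout; by reaction energy is meant the difference between the separate, relaxed molecules of the two sides; the geometries come from B3LYP-D3(BJ)/def2-SVP and stay the same at both levels. The reaction energy of this step is -61.6 kcal/mol at B3LYP/def2-SVP, -67.8 kcal/mol at B3LYP-D3(BJ)/def2-SVP: a shift of -6.2 kcal/mol. In this class, with 262 steps counted, shifts run from -9.0 kcal/mol to -6.1 kcal/mol in eight cases of ten, with a median of -7.4 kcal/mol; this step is among those counted and lies inside that span. On a further step of the class, take 7.4 kcal/mol off the value at B3LYP/def2-SVP, and the result estimates its reaction energy at B3LYP-D3(BJ)/def2-SVP, usually to within 1.6 kcal/mol (how far the span above reaches from its median); what the margin covers is the shift's spread among the counted steps, not the error of either level. Applied to this step, the rule turns -61.6 kcal/mol into -69.0 kcal/mol (less 7.4 kcal/mol); the value computed at B3LYP-D3(BJ)/def2-SVP is -67.8 kcal/mol, a gap of 1.2 kcal/mol, inside the margin.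

How often such an estimate holds was counted on some computed cases of the class; for further cases it may hold less often.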